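In `[N-:5]=[N+:7]=[O:6].FC(F)(F)OC[C:8]#[CH:1]>>FC(F)(F)OC[c:8]1[o:6][n:7][n:5][cH:1]1`, the bonds to be made are O6-C8 and N5-C1. The step drawn here, read from left to right, is a 1,3-dipolar cycloaddition of nitrous oxide to an alkyne. Two molecules stand on the left. Nitrous oxide, `[N-:5]=[N+:7]=[O:6]`, is an open chain of three heavy atoms with N5 and O6 as its ends; N5 carries the formal negative charge and N7, the middle atom, the formal positive one. The alkyne, `FC(F)(F)OC[C:8]#[CH:1]`, is terminal: C1 bears a hydrogen, and C8 bears a methylene group joined through an ether oxygen to a trifluoromethyl group. The right side holds one molecule, `FC(F)(F)OC[c:8]1[o:6][n:7][n:5][cH:1]1`, whose five-membered ring contains one oxygen, two nitrogens and two carbons and carries no formal charge. O6, the oxygen end of the chain, forms its new bond to C8, the alkyne carbon that bears the methylene group. N5, the nitrogen end, forms its new bond to C1, the alkyne carbon that bears the hydrogen. O6 and N5 bring no substituent of their own. Every pair of atoms bonded on the left is still bonded on the right, so the step severs no connection. O6-N7, drawn double in nitrous oxide, drops to a single bond. C8-C1, drawn triple in the alkyne, becomes a double bond of the ring when the ring's bonds are written out. Everything here is at B3LYP-D3(BJ)/def2-SVP in the gas phase, the geometries and harmonic frequencies too; throughout this class two molecules become one; both reaction energies are taken between the separate, relaxed molecules of the two sides, the reactant side's energy being taken off the product side's; 298.15 K, every species an ideal gas at 1 atm; the entropy term means minus the temperature times the entropy of the product side less that of the reactant side, so lost entropy shows as a plus. For this step the calculation gives a reaction energy of -45.7 kcal/mol in electronic energy and of -31.2 kcal/mol in free energy: its correction is +14.5 kcal/mol. Two molecules end as one, so free motion has turned into vibration: the entropy term alone comes to +12.3 kcal/mol; the remaining +2.2 kcal/mol of the correction comes from zero-point energy and thermal enthalpy. Over all 30,148 computed steps in which two molecules become one, whatever their class, none larger than 28 non-hydrogen atoms, the corrections have +18.1 kcal/mol as their median, and four in five of them lie from +16.0 kcal/mol to +19.8 kcal/mol; a step of an unknown class can go by the rule by the count of molecules: add 18.1 kcal/mol to its electronic reaction energy, with a margin of 2.1 kcal/mol. That margin comes from the classes counted, most of them cycloadditions, and does not hold for every class: many steps that join two molecules add only about 15 kcal/mol. In this class by itself 119 steps are counted: a median correction of +15.0 kcal/mol, with four in five from +14.5 kcal/mol to +16.3 kcal/mol; this step lies at the lower end of that range. The reaction energy in free energy of a further step of this class is estimated as its electronic reaction energy plus 15.0 kcal/mol, the margin being 1.3 kcal/mol, and at least four in five of the counted corrections lie that near the median; a margin here is on the correction alone, not on the reaction energy's own accuracy. Worked on this step, the rule by the count of molecules gives -27.6 kcal/mol; the calculation has -31.2 kcal/mol; the two lie 3.6 kcal/mol apart, outside the count's margin of 2.1 kcal/mol. By the class's median, -45.7 kcal/mol plus 15.0 kcal/mol, the estimate for this step is -30.7 kcal/mol: a gap of 0.5 kcal/mol to the computed -31.2 kcal/mol, inside the class's margin of 1.3 kcal/mol; of the two the class's rule lands nearer.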